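`c1ccc([N-:6][N+:2]#[CH:7])cc1.FC(F)(F)C[C:3]#[CH:9]`

I start with what both reactions share. One partner is always `[CH:7]#[N+:2][N-:6]c1ccccc1`: a phenyl group on N6, then N2, then C7 at the end of the chain. The other partner always has C3 and C9 joined by a triple bond, with a hydrogen on C9 and a methylene on C3. The trifluoromethyl reaction is `c1ccc([N-:6][N+:2]#[CH:7])cc1.FC(F)(F)C[C:3]#[CH:9]>>FC(F)(F)C[c:3]1[n:6](-c2ccccc2)[n:2][cH:7][cH:9]1`. The methoxymethyl reaction is `c1ccc([N-:6][N+:2]#[CH:7])cc1.COCC[C:3]#[CH:9]>>COCC[c:3]1[n:6](-c2ccccc2)[n:2][cH:7][cH:9]1`. In both, C7-C9 forms and N6-C3 forms. A ring of five atoms closes, and the phenyl group stays on N6.

Now the one change. The methylene on C3 carries a trifluoromethyl group in one reaction and a methoxymethyl group in the other. C3 is an atom that gets a new bond. The methylene is next to it. The varied group sits on the methylene, one atom beyond, away from every reacting atom.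

So what does this swap do to the barrier? And what differs at the transition state, atom by atom? I take the barrier now. Unless something else is named, barriers are counted from the separated molecules and given in electronic energy, in the gas phase, at ωB97M-V/def2-TZVP//B3LYP-D3(BJ)/def2-SVP. From the trifluoromethyl member to the methoxymethyl member the barrier in electronic energy above the separated molecules at ωB97M-V/def2-TZVP//B3LYP-D3(BJ)/def2-SVP in the gas phase goes up by 2.0 kcal/mol, from 6.6 kcal/mol to 8.6 kcal/mol.

Next, the transition state of each member. In both, the reacting atoms form a ring of five atoms. By bond order is meant the Wiberg bond order in the IAO basis, by charge the IAO charge, at B3LYP-D3(BJ)/def2-SVP. The new bond on the side of the change is N6-C3. I look at its carbon. The calculation places a charge of -0.03 e on C3 at the transition state of the trifluoromethyl member, and beside it a charge of -0.01 e on C3 at the transition state of the methoxymethyl member.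

The other new bond is C7-C9. I look at C9, the carbon that carries the hydrogen. The charge on C9 at the transition state of the trifluoromethyl member, -0.22 e, is more positive than that at the transition state of the methoxymethyl member, -0.25 e.

How far have the two forming bonds come, and how evenly? The two members are about the same in the mean share of their change in bond order that the two forming bonds have made, the charge on C7, the charge on N6 and the synchronicity, all at the transition state. Where on the path does the saddle point sit? The transition state is early in both members.

Where does each step end? Both end at the ring. The trifluoromethyl member comes to a reaction energy of -110.9 kcal/mol in electronic energy between the separate, relaxed molecules of the two sides at ωB97M-V/def2-TZVP//B3LYP-D3(BJ)/def2-SVP in the gas phase for the trifluoromethyl member. The methoxymethyl member comes to a reaction energy of -109.9 kcal/mol in electronic energy between the separate, relaxed molecules of the two sides at ωB97M-V/def2-TZVP//B3LYP-D3(BJ)/def2-SVP in the gas phase for the methoxymethyl member.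

One check remains. What do the barriers look like at the level that gave the geometries? The barrier in electronic energy above the separated molecules at B3LYP-D3(BJ)/def2-SVP in the gas phase for the methoxymethyl member, 4.3 kcal/mol, is higher than that for the trifluoromethyl member, 3.0 kcal/mol.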